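One group is changed between `C[c:6]1[c:3](N)[n:9]o[c:8]1N` and `C[c:8]1o[n:9][c:3](N)[c:6]1C`, and nothing else: the substituent on C8 is an amino group in the amino member and a methyl group in the methyl member. Where does it sit relative to the reacting atoms? C8 is the ring carbon bonded to the ring oxygen, and it is the atom that receives the new bond. In the amino member the step is `C[c:6]1[c:3](N)[n:9]o[c:8]1N>>C[C:6]1=[C:3](N)[N:9]2O[C:8]21N`, and in the methyl member it is `C[c:8]1o[n:9][c:3](N)[c:6]1C>>C[C@:8]12O[N:9]1[C:3](N)=[C:6]2C`. In both, the C8-N9 bond forms across the five-membered ring, and the product holds C8, N9 and the oxygen in a three-membered ring fused to a four-membered one.

What has to be known? How high is each barrier? How far has C8-N9 come at each saddle point? What charge do its two ends carry there? Where does the step end?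

An energy needs its convention stated beforehand: energies are given in electronic energy at ωB97M-V/def2-TZVP//B3LYP-D3(BJ)/def2-SVP in the gas phase, unless something else is named, and a barrier is counted from the minimum at the reactant end of the path. For the barrier, the calculation finds that going from the methyl member to the amino member lowers the barrier in electronic energy above the minimum at the reactant end of the path at ωB97M-V/def2-TZVP//B3LYP-D3(BJ)/def2-SVP in the gas phase by 16.5 kcal/mol, from 88.7 kcal/mol to 72.2 kcal/mol.

Now the transition states, one quantity at a time. Before any bond order or charge is quoted, its meaning must be fixed: by bond order is meant the Wiberg bond order in the IAO basis, by charge the IAO charge, at B3LYP-D3(BJ)/def2-SVP. The changed group stands on C8. The bond to ask about is C8-N9, the only bond that forms. For this bond, the share of its change in bond order that C8-N9 has made at the transition state of the amino member, 45%, is larger than that at the transition state of the methyl member, 36%. Where along its path does each saddle point lie? In the computed paths, the transition state of the methyl member is early, and the transition state of the amino member is central.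

Next, the atom that bears the changed group. What charge sits on it at the saddle point? Here the charge on C8 at the transition state of the methyl member, 0.43 e, is more negative than that at the transition state of the amino member, 0.46 e. And the other end of the new bond, which bears no substituent in either structure? There the charge on N9 at the transition state of the methyl member, -0.35 e, and that at the transition state of the amino member, -0.34 e, are about the same.

What is still to be asked is where the step ends, in the fused bicyclic products `CC1=C(N)N2OC12N` and `CC1=C(N)N2O[C@]12C`. At the product end, the reaction energy in electronic energy between the minima at the two ends of the path at ωB97M-V/def2-TZVP//B3LYP-D3(BJ)/def2-SVP in the gas phase for the amino member, 63.2 kcal/mol, is lower than that for the methyl member, 65.3 kcal/mol.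

A sceptic's remaining question is what the barriers look like at the level of the geometries themselves. The amino member has a barrier of 74.7 kcal/mol in electronic energy above the minimum at the reactant end of the path at B3LYP-D3(BJ)/def2-SVP in the gas phase for the amino member. The methyl member has a barrier of 91.6 kcal/mol in electronic energy above the minimum at the reactant end of the path at B3LYP-D3(BJ)/def2-SVP in the gas phase for the methyl member.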